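Note to self, start with the groups on the reacting atoms, straight from the drawing: `COC(OC)[C@@H:6](C)[OH:9].C[CH:3]=[O:8]>>COC(OC)[C:6](C)=[O:9].C[CH2:3][OH:8]`. The step drawn here, read from left to right, is an uncatalysed transfer of two hydrogens from an alcohol to a carbonyl group.

The alcohol, `COC(OC)[C@@H:6](C)[OH:9]`, is a secondary alcohol. Its carbinol carbon C6 bears four different groups: the hydroxyl oxygen O9 with H9 on it, the hydrogen H6, a methyl group and a dimethoxymethyl group, whose carbon carries two methoxy groups and one hydrogen. The drawing fixes the configuration at C6. The dimethoxymethyl carbon stands right next to C6, but none of its bonds changes, and the same goes for the methyl group. The carbonyl partner, `C[CH:3]=[O:8]`, is acetaldehyde: C3 bears a methyl group and one hydrogen and is double-bonded to O8.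

Now the bonds. Both hydrogens come off the alcohol: H6-C6 breaks and O9-H9 breaks. H6 goes from carbon to carbon, and H6-C3 forms at the aldehyde carbon. H9 goes from oxygen to oxygen, and H9-O8 forms at the aldehyde oxygen. C6-O9 rises to a double bond, and C3-O8 drops to a single bond.

New in `COC(OC)[C:6](C)=[O:9]` is the ketone group: C6 now bears only O9, the methyl group and the dimethoxymethyl group, and it is no stereocentre any more. New in `C[CH2:3][OH:8]`, ethanol, are the two hydrogens the former H6 on C3 and the former H9 on O8.

The geometries come from B3LYP-D3(BJ)/def2-SVP; the barriers, electronic energies in the gas phase, count from the separated molecules. The barrier of this step: 27.1 kcal/mol at M06-2X/def2-TZVP; 28.1 kcal/mol at ωB97M-V/def2-TZVP; the move, +1.0 kcal/mol. Among the 92 steps of its class computed alike the median move is +1.3 kcal/mol; between +0.9 kcal/mol and +1.6 kcal/mol lie eight of ten: this step lies inside that span. Add the class's median to a barrier at M06-2X/def2-TZVP: in eight of ten or more of these steps the sum lay within 0.4 kcal/mol of the barrier at ωB97M-V/def2-TZVP; on a next step of the class allow for as much. On this step itself 27.1 kcal/mol with the median added gives 28.4 kcal/mol, 0.3 kcal/mol from the 28.1 kcal/mol at ωB97M-V/def2-TZVP: within that allowance; taken as it is, the barrier at M06-2X/def2-TZVP misses that at ωB97M-V/def2-TZVP by 1.0 kcal/mol; this step is one of the 92 steps counted.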